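You ask: how high is the barrier of this step, and which of the numbers people quote for one saddle point is "the barrier"?

Let us start from the drawing: `Cl[c:7]1o[cH:4][cH:3][cH:6]1.Clc1ccccc1[CH:1]=[O:8]>>Clc1ccccc1[C@H:1]1[C@H:4]2O[C@:7](Cl)([CH:6]=[CH:3]2)[O:8]1`. In the furan ring, C7 carries the chlorine and sits next to the ring oxygen. C4, on the other side of that oxygen, carries a hydrogen. C1 is the aldehyde carbon, bearing a hydrogen and a chlorophenyl ring with its chlorine ortho to C1, and O8 is its carbonyl oxygen. Two bonds form, C4-C1 and C7-O8. C1-O8 drops to a single bond, C4-C3 and C6-C7 drop to single bonds, and C3-C6 rises to a double bond.

As drawn, from left to right, this step is a hetero-Diels-Alder reaction of a diene with a heterodienophile.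

From these structures one would expect a costly step. The forecaster reasoned that a carbonyl should be a poor two-atom partner for a neutral diene. Its pi bond would be strong and polarized, and the orbital match with the furan would be weak. The furan ring would also have to lose its aromatic stabilization on the way to the saddle point. For the whole step, the same loss was thought to hold back the energy released. Adding across a carbonyl should also give back less bond energy for the pi bond lost. Chlorine and two oxygens on C7 should pull the energy down somewhat. The forecaster concluded that the step should release energy on balance.

Now for the energies. What follows is electronic energy at ωB97M-V/def2-TZVP on geometries from B3LYP-D3(BJ)/def2-SVP in the gas phase, with each barrier counted from the separated molecules, wherever nothing else is named. The calculation finds a 21.5 kcal/mol barrier at ωB97M-V/def2-TZVP//B3LYP-D3(BJ)/def2-SVP in the gas phase, in electronic energy, above the separated molecules. The blind forecast of 28.0 kcal/mol for the barrier in electronic energy above the separated molecules at ωB97M-V/def2-TZVP//B3LYP-D3(BJ)/def2-SVP in the gas phase came out 6.5 kcal/mol too high.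

That is the bare electronic figure, and the other kinds of energy can now be taken one at a time. Zero-point energy comes in here, and with it the saddle point stands at a 22.7 kcal/mol barrier at ωB97M-V/def2-TZVP//B3LYP-D3(BJ)/def2-SVP in the gas phase, in electronic energy with zero-point energy, above the separated molecules. Enthalpy comes next, with a 22.0 kcal/mol barrier at ωB97M-V/def2-TZVP//B3LYP-D3(BJ)/def2-SVP in the gas phase, in enthalpy, above the separated molecules. Free energy in its harmonic form yields a 36.5 kcal/mol barrier at ωB97M-V/def2-TZVP//B3LYP-D3(BJ)/def2-SVP in the gas phase, in free energy (harmonic, 1 atm), above the separated molecules.

The treatment of low modes after Grimme gives each vibration an entropy between that of a harmonic oscillator and that of a free rotor, closer to the rotor the softer the vibration, while zero-point energy and enthalpy stay harmonic. With that treatment the step has a 37.2 kcal/mol barrier at ωB97M-V/def2-TZVP//B3LYP-D3(BJ)/def2-SVP in the gas phase, in free energy (low modes after Grimme, 1 atm), above the separated molecules.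

The remaining choice is the standard state. Harmonic free energy on the other standard state comes to a 34.6 kcal/mol barrier at ωB97M-V/def2-TZVP//B3LYP-D3(BJ)/def2-SVP in the gas phase, in free energy (harmonic, 1 M), above the separated molecules. Low modes after Grimme on that same standard state give a 35.3 kcal/mol barrier at ωB97M-V/def2-TZVP//B3LYP-D3(BJ)/def2-SVP in the gas phase, in free energy (low modes after Grimme, 1 M), above the separated molecules.

Where does the step lead? It ends with a -1.5 kcal/mol reaction energy at ωB97M-V/def2-TZVP//B3LYP-D3(BJ)/def2-SVP in the gas phase, in electronic energy, between the separate, relaxed molecules of the two sides. The blind forecast of -8.0 kcal/mol for the reaction energy in electronic energy between the separate, relaxed molecules of the two sides at ωB97M-V/def2-TZVP//B3LYP-D3(BJ)/def2-SVP in the gas phase came out 6.5 kcal/mol too low. The computed path has a 5.1 kcal/mol reaction energy at ωB97M-V/def2-TZVP//B3LYP-D3(BJ)/def2-SVP in the gas phase, in electronic energy, between the minima at the two ends of the path. It also has a 13.5 kcal/mol reaction energy at B3LYP-D3(BJ)/def2-SVP in the gas phase, in electronic energy, between the minima at the two ends of the path.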